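A forecaster had the drawn structures and the list of bonds that change, and no number from any calculation. The reaction as drawn is `OCc1c(n(c(CCCC)n1)Cc1ccc(cc1)-c1cccnc1[C@](OCC(F)(F)F)([O-:7])[NH2+:3]CCC)Cl.c1cc[nH:2][c:5](c1)=[O:1]>>c1(n(Cc2ccc(cc2)-c2c([C@]([OH:7])([NH:3]CCC)OCC(F)(F)F)nccc2)c(nc1CO)CCCC)Cl.[c:5]1([n:2]cccc1)[OH:1]`. The change drawn is a proton relay via 2-pyridone which converts a zwitterionic tetrahedral adduct into the neutral form. In the labelled substrate, N3 carries H3 and a positive charge, while O7 carries a negative charge, and both atoms stand on the same tetrahedral carbon. In the pyridone, H2 is bonded to the ring atom N2, and O1 is the carbonyl oxygen on C5. Two bonds form, O7-H2 and H3-O1, and two break, N3-H3 and N2-H2.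

In the gas phase the forecaster expected the separated charges of the substrate to be badly destabilised. The forecaster reasoned that the oxide would be less basic than an ordinary alkoxide but a strong base all the same, and that the ammonium proton would be strongly acidic. Neutralising both charges should release a great deal of energy, even after paying for the hydroxypyridine form, which the forecaster mistook for the less favoured tautomer; in the gas phase it is slightly the more stable one. The forecaster concluded that the step would be strongly downhill, and it reasoned that short contacts between the partners would keep the intrinsic barrier small. The cost should lie mainly in compressing the ring of contacts and moving the first proton. The forecaster judged the oxide the strongest base present and expected the transfer of H2 to come before that of H3. A step so exothermic should have an early transition state, with H2 nearer N2 than O7. Both distances to H2 should also be compressed toward the middle of the contact. The forecaster inferred a value for each of N2-H2 and O7-H2 from this picture.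

Numbers mean gas-phase electronic energy, counted from the path's first minimum; in that minimum the molecules form one complex. Behind the energies and structures stands OrbMol v2, a neural network potential. The energy balance of the step is a reaction energy of -0.3 kcal/mol from one end of the path to the other, where the products remain together as one complex. At this level, and from complex to complex, the step is less downhill than the forecaster expected. For the climb to the saddle point, the calculation yields a barrier that comes to 7.0 kcal/mol. The blind forecast of 3.0 kcal/mol for the barrier ended up 4.0 kcal/mol too low. A single arrangement and conformer of the partners was followed, and a lower one may exist.

Now the geometry of the saddle point. GFN2-xTB yielded the Wiberg bond orders. Around H3 the transition state shows N3-H3 with a bond order of 0.50 in the transition state and H3-O1 with a bond order of 0.37. Around H2 the same structure has O7-H2 with a bond order of 0.45 and N2-H2 with a bond order of 0.42. Within the pyridone ring's carbonyl unit it has O1-C5 with a bond order of 1.34.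

The distances complete the account. For H3, the reactant side has N3-H3 measuring 1.05 Å at the reactant end, and the product side has H3-O1 at 1.00 Å at the product end of the path. The computed transition state places this proton with N3-H3 measuring 1.23 Å in the transition structure and an H3-O1 distance of 1.28 Å in the transition structure. For H2, the optimised reactant has N2-H2 of length 1.04 Å at the start of the path. At the transition state the computed structure has N2-H2 at 1.29 Å at the transition state. The guess of 1.18 Å for N2-H2 came out 0.11 Å too short. The product side of the same proton shows O7-H2 of length 1.00 Å at the product end. The transition state completes the set with O7-H2 of length 1.20 Å in the transition structure. The guess of 1.33 Å for O7-H2 came out 0.13 Å too long. The potential was built to copy ωB97M-V with def2-TZVPD. To agree with DFT on like steps, the energy of the saddle point was lowered by three tenths of a kcal/mol. Zero-point energy is not part of the electronic energies, and a hydrogen moves in this step.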